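`CO/[CH:9]=[CH:2]/[CH:1]=[CH2:6].COC(=O)[CH:8]=[CH2:5]`

Notes to self on the ring where the bonds change: at the saddle point the reacting atoms C6, C1, C2, C9, C5 and C8 form a ring of six atoms, endo, with the diene s-cis.

The diene is `CO/[CH:9]=[CH:2]/[CH:1]=[CH2:6]`, with the methoxy group on C9 and a plain methylene end at C6. The alkene is `COC(=O)[CH:8]=[CH2:5]`, with the ester group on C8 and a methylene end at C5. The whole step reads `CO/[CH:9]=[CH:2]/[CH:1]=[CH2:6].COC(=O)[CH:8]=[CH2:5]>>COC(=O)[C@@H:8]1[CH2:6][CH:1]=[CH:2][C@H:9](OC)[CH2:5]1`.

Reading the drawn structures: C6-C8 forms and C9-C5 forms, so two bonds form. C6-C1 drops to a single bond, C2-C9 drops to a single bond, and C8-C5 drops to a single bond. C1-C2 rises to a double bond. The product `COC(=O)[C@@H:8]1[CH2:6][CH:1]=[CH:2][C@H:9](OC)[CH2:5]1` is a cyclohexene, and its methoxy carbon C9 is joined to C5, the carbon that bears no ester.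

Convention for everything below: the level is B3LYP-D3(BJ)/def2-SVP in the gas phase and the energies are given in electronic energy, unless something else is named; a barrier is counted from the separated molecules. The saddle point and the minima on both sides were optimised there; every other level is a single point on those structures.

Questions to keep open while reading on. How high is the barrier at the geometry's own level? What does each of the other levels do to it, and by how much? What does each level give for the reaction energy?

Shifts come before the barriers. Same basis set, leaving the dispersion term out of the level's name: going from B3LYP-D3(BJ)/def2-SVP to B3LYP/def2-SVP//B3LYP-D3(BJ)/def2-SVP, in electronic energy in the gas phase, raises the barrier, counted from the separated molecules, by 10.3 kcal/mol. Keeping the name and taking the other basis set, going from B3LYP-D3(BJ)/def2-SVP to B3LYP-D3(BJ)/def2-TZVP//B3LYP-D3(BJ)/def2-SVP, in electronic energy in the gas phase, raises the barrier, counted from the separated molecules, by 4.2 kcal/mol. Next name, back to the starting basis set: going from B3LYP-D3(BJ)/def2-SVP to PBE0-D3(BJ)/def2-SVP//B3LYP-D3(BJ)/def2-SVP, in electronic energy in the gas phase, lowers the barrier, counted from the separated molecules, by 2.1 kcal/mol. For the remaining name, going from B3LYP-D3(BJ)/def2-SVP to ωB97X-D/def2-TZVP//B3LYP-D3(BJ)/def2-SVP, in electronic energy in the gas phase, raises the barrier, counted from the separated molecules, by 7.7 kcal/mol.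

Now the barriers themselves. To have them in one place: with the saddle point and the minima on both sides kept as optimised at B3LYP-D3(BJ)/def2-SVP, the barrier in electronic energy above the separated molecules in the gas phase comes to 12.3 kcal/mol at B3LYP-D3(BJ)/def2-SVP, 22.6 kcal/mol at B3LYP/def2-SVP, 16.5 kcal/mol at B3LYP-D3(BJ)/def2-TZVP, 10.2 kcal/mol at PBE0-D3(BJ)/def2-SVP, 13.3 kcal/mol at PBE0-D3(BJ)/def2-TZVP and 20.0 kcal/mol at ωB97X-D/def2-TZVP.

Reaction energies get their own paragraph. The geometry's own level yields a -40.8 kcal/mol reaction energy in electronic energy between the separate, relaxed molecules of the two sides at B3LYP-D3(BJ)/def2-SVP in the gas phase. The single points then give a -31.1 kcal/mol reaction energy in electronic energy between the separate, relaxed molecules of the two sides at B3LYP/def2-SVP//B3LYP-D3(BJ)/def2-SVP in the gas phase and a -32.2 kcal/mol reaction energy in electronic energy between the separate, relaxed molecules of the two sides at B3LYP-D3(BJ)/def2-TZVP//B3LYP-D3(BJ)/def2-SVP in the gas phase. For the next pair of levels I note a -50.2 kcal/mol reaction energy in electronic energy between the separate, relaxed molecules of the two sides at PBE0-D3(BJ)/def2-SVP//B3LYP-D3(BJ)/def2-SVP in the gas phase and a -43.0 kcal/mol reaction energy in electronic energy between the separate, relaxed molecules of the two sides at PBE0-D3(BJ)/def2-TZVP//B3LYP-D3(BJ)/def2-SVP in the gas phase. The remaining entry is a -39.9 kcal/mol reaction energy in electronic energy between the separate, relaxed molecules of the two sides at ωB97X-D/def2-TZVP//B3LYP-D3(BJ)/def2-SVP in the gas phase.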